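Take the five-membered ring on the left of `O=[c:4]1[o:3][c:8](-c2cccc(Oc3ccccc3)c2)[n:9][s:5]1>>O=[C:4]=[O:3].c1ccc(Oc2cccc([C:8]#[N+:9][S-:5])c2)cc1`. You can walk round it: O3 is joined to C4 and to C8, C4 to S5, S5 to N9, and N9 back to C8. What sits on these atoms? C4 carries an exocyclic oxygen, the carbonyl group of the ring. C8 carries the only substituent, a benzene ring with a phenoxy group in the meta position. Now look at the right-hand side. Which bonds must go? Two bonds break, C8-O3 and S5-C4. The carbon and its two oxygens leave as one small molecule, and C8, N9 and S5 stay behind as a chain on the aryl group, with a formal plus charge on N9 and a formal minus charge on S5.

As drawn, from left to right, this step is a loss of carbon dioxide from a 1,3,4-oxathiazol-2-one to a nitrile sulfide.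

The saddle point and the minima on both sides were optimised at B3LYP-D3(BJ)/def2-SVP, and every other level here is a single point on those structures. So you have two questions. How high is the barrier at each level? And how large is the shift against the level of the geometry?

Barriers are counted from the reactant at its lowest located minimum; unless something else is named they are given in electronic energy, in the gas phase, at B3LYP-D3(BJ)/def2-SVP. On that footing the step has a barrier of 33.5 kcal/mol in electronic energy above the reactant at its lowest located minimum at B3LYP-D3(BJ)/def2-SVP in the gas phase. Now take the dispersion term away from the level. That first single point carries a barrier of 33.9 kcal/mol in electronic energy above the reactant at its lowest located minimum at B3LYP/def2-SVP//B3LYP-D3(BJ)/def2-SVP in the gas phase. Next comes a level with another name and another basis set. For this second single point, you have a barrier of 40.6 kcal/mol in electronic energy above the reactant at its lowest located minimum at PBE0-D3(BJ)/def2-TZVP//B3LYP-D3(BJ)/def2-SVP in the gas phase.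

What about the two ends of the step? The level of the geometry gives a 14.7 kcal/mol reaction energy in electronic energy between the separate, relaxed molecules of the two sides at B3LYP-D3(BJ)/def2-SVP in the gas phase. The first single point gives a 9.8 kcal/mol reaction energy in electronic energy between the separate, relaxed molecules of the two sides at B3LYP/def2-SVP//B3LYP-D3(BJ)/def2-SVP in the gas phase, and the second gives a 21.0 kcal/mol reaction energy in electronic energy between the separate, relaxed molecules of the two sides at PBE0-D3(BJ)/def2-TZVP//B3LYP-D3(BJ)/def2-SVP in the gas phase.

Now the shifts in the barrier, in the same order. At B3LYP-D3(BJ)/def2-SVP, in electronic energy, the D3(BJ) dispersion term moves the barrier, counted from the reactant at its lowest located minimum, by 0.4 kcal/mol, which counts as about the same. Then, for the second single point, set against B3LYP-D3(BJ)/def2-SVP, PBE0-D3(BJ)/def2-TZVP//B3LYP-D3(BJ)/def2-SVP raises the barrier, counted from the reactant at its lowest located minimum, by 7.1 kcal/mol, both in electronic energy in the gas phase.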